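Question: in the step `C[C:4]1(C)[C:3](=O)[O:7][C@H:5]1c1ccc(Br)cc1>>C[C:4](C)=[CH:5]c1ccc(Br)cc1.O=[C:3]=[O:7]`, which bonds change between which atoms, and what sits at the reacting atoms?

C4 of the lactone `C[C:4]1(C)[C:3](=O)[O:7][C@H:5]1c1ccc(Br)cc1` carries two methyl groups, and C5 carries one hydrogen and a phenyl ring with bromine para to C5. The step drawn here, read from left to right, is a loss of carbon dioxide from a beta-lactone ([2+2] cycloreversion to an alkene).

The reactant holds a four-membered ring of C3, C4, C5 and O7. C3 is double-bonded to an oxygen outside this ring, and O7 joins C3 to C5. C5 is the stereocentre of the reactant as drawn. Two bonds break: C4-C3 and C5-O7. C4-C5 rises to a double bond, and this gives the trisubstituted alkene `C[C:4](C)=[CH:5]c1ccc(Br)cc1`. C5 is an alkene carbon in that product and no longer a stereocentre, and the two identical methyl groups on C4 leave the alkene with no cis and trans forms. C3 and its two oxygens make up `O=[C:3]=[O:7]`, in which O7-C3 rises to a double bond.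

Every barrier here is an electronic energy at B3LYP-D3(BJ)/def2-SVP; each barrier stands above the reactant at its lowest located minimum; nothing was optimised in a solvent model: the gas-phase geometries are kept, and the energy in such a model is computed on them as they are. From the gas phase to a conductor-like polarizable continuum model of acetonitrile this step's barrier goes from 37.0 kcal/mol to 32.3 kcal/mol, a shift of -4.7 kcal/mol with the change of medium. In the class as counted, 172 steps, the median of the shifts is -4.1 kcal/mol, and -6.8 kcal/mol to -0.6 kcal/mol is the span of eight in ten; this step, itself counted, lies within that span. As for a further step of this class, to get the barrier in the conductor-like model of acetonitrile, take 4.1 kcal/mol off the one in the gas phase; the margin on that is 3.5 kcal/mol, the farthest that the span runs from its median; the margin is on the shift alone, not on how true the continuum model is; with 3.5 kcal/mol of margin on 4.1 kcal/mol, eight cases of ten share the sign of the shift, while its size runs from -6.8 kcal/mol to -0.6 kcal/mol. Taking this step as the case, 37.0 kcal/mol less 4.1 kcal/mol is 32.9 kcal/mol; the barrier computed in the conductor-like model of acetonitrile is 32.3 kcal/mol; the gap, 0.6 kcal/mol, lies inside the margin; the barrier in the gas phase, left as it is, lies 4.7 kcal/mol from the value computed in the conductor-like model of acetonitrile. This step's gas-phase barrier is better taken from ωB97M-V/def2-TZVP, which on the same geometries gives 44.1 kcal/mol.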